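The question is how high the barrier of this step lies, how long the two forming bonds are at the transition state, and where on the path that transition state stands.

The forecaster could see the structures and the bonds that change; it could see no number of the calculation. The step as drawn is `[CH2:2]=[N+:1]=[N-:5].O=C(C(F)(F)F)[C:4]1=[CH:7]CCC1>>O=C(C(F)(F)F)[C@@:4]12CCC[C@@H:7]1[CH2:2][N:1]=[N:5]2`. The step drawn here, read from left to right, is a 1,3-dipolar cycloaddition of a diazo compound to an alkene. Partner A is `[CH2:2]=[N+:1]=[N-:5]`, which bears N1, C2 and N5, and partner B is `O=C([C:4]1=[CH:7]CCC1)C(F)(F)F`, which bears C4 and C7.

The structures can be read as follows. N1 stands in the middle of partner A, with C2 at one end and N5 at the other. C4 and C7 are the two ends of the double bond in a ring of five carbons. C4 carries the trifluoroacetyl group, and C7 carries a hydrogen. Two bonds form, C2-C7 and N5-C4, and a new ring of five atoms closes. C7-C4 drops to a single bond, and C2-N1 drops to a single bond.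

The forecaster reasoned that the trifluoroacetyl group on C4 should pull electron density out of the double bond. It expected C7 to be the electron-poor site that C2 would attack. N5 would then close on C4 at a later moment. The forecaster thought that C4 would also become a quaternary centre, which should delay the N5-C4 contact further. For the barrier, the forecaster expected the s-cis arrangement to keep the acyl group conjugated with the alkene and to give it its full pull. The forecaster judged that this pull should bring the barrier below that of an unactivated alkene, and that the substituted ring alkene and the ketone group should raise it somewhat. At the transition state, C2-C7 should be the shorter contact, and N5-C4 should stay behind it for the same reasons. The forecaster reasoned that this addition should be exothermic. It concluded that the transition state should be early because the forming bonds should still be long next to their final values.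

Now the calculation. The optimised transition state has a single imaginary frequency of 406i cm-1. C2-C7 makes up 79% of the stretching of the two forming bonds in the imaginary mode, and N5-C4 makes up 21% of the stretching of the two forming bonds in the imaginary mode.

The two contacts come next, each in turn. The carbon-carbon contact in the optimised structure shows C2-C7 measuring 2.13 Å at the transition state. The forecast of 2.20 Å for C2-C7 turned out 0.07 Å too long, which counts as a hit. The nitrogen-carbon contact shows N5-C4 measuring 2.57 Å. The forecast of 2.60 Å for N5-C4 turned out 0.03 Å too long, which counts as a hit. The closed ring has C2-C7 measuring 1.54 Å at the product end of the path and N5-C4 measuring 1.53 Å.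

How far along the path does the transition state stand? By bond order is meant the Wiberg bond order in the IAO basis, by charge the IAO charge, at B3LYP-D3(BJ)/def2-SVP. The computed structure has a C2-C7 bond order of 0.41 at the transition state and an N5-C4 bond order of 0.16. Within the partners it has a C2-N1 bond order of 1.28, a C7-C4 bond order of 1.44 and an N1-N5 bond order of 2.37. C2-C7 has made 41% of its change in bond order, and N5-C4 has made 17% of its change in bond order. The two forming bonds have made 29% of their change in bond order on average. The blind forecast that the transition state would be early holds: this is an early transition state. Along the path the bonds change in one stage, and along the path C2-C7 changes before N5-C4.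

The energies remain. Here the level is ωB97M-V/def2-TZVP//B3LYP-D3(BJ)/def2-SVP in the gas phase, energies are told in electronic energy and a barrier is measured from the separated molecules, save where something else is named. The step as a whole comes to a -35.5 kcal/mol reaction energy at ωB97M-V/def2-TZVP//B3LYP-D3(BJ)/def2-SVP in the gas phase, in electronic energy, between the separate, relaxed molecules of the two sides. The cost of reaching the transition state comes in parts: the 13.0 kcal/mol of electronic energy to distort partner A, the 8.6 kcal/mol of electronic energy to distort partner B and the electronic interaction energy of -16.8 kcal/mol between them add up to the barrier of 4.8 kcal/mol in electronic energy above the separated molecules at B3LYP-D3(BJ)/def2-SVP in the gas phase. The height asked for at the outset is an 8.9 kcal/mol barrier at ωB97M-V/def2-TZVP//B3LYP-D3(BJ)/def2-SVP in the gas phase, in electronic energy, above the separated molecules. The blind forecast of 12.0 kcal/mol for the barrier in electronic energy above the separated molecules at ωB97M-V/def2-TZVP//B3LYP-D3(BJ)/def2-SVP in the gas phase turned out 3.1 kcal/mol too high.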